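`CC(=O)[C:3]#[N+:5][O-:8].C[C:9]#[C:2]CO`

The bonds to make and to rework are C3-C2, O8-C9, N5-O8, C3-N5 and C2-C9, and all five can be found in the drawn reaction: `CC(=O)[C:3]#[N+:5][O-:8].C[C:9]#[C:2]CO>>CC(=O)[c:3]1[n:5][o:8][c:9](C)[c:2]1CO`. As drawn, from left to right, this step is a 1,3-dipolar cycloaddition of a nitrile oxide to an alkyne.

I start by sorting out the two partners. The nitrile oxide is `CC(=O)[C:3]#[N+:5][O-:8]`. Its reacting end is the chain C3, N5, O8: C3 is triple-bonded to N5, N5 carries the formal positive charge, and O8, singly bonded to N5, carries the formal negative charge. C3 has one substituent, an acetyl group, so a ketone carbonyl sits directly on the carbon that has to bond to the alkyne.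

The alkyne is `C[C:9]#[C:2]CO`, an internal alkyne with a different group on each end. C9 bears a methyl group. C2 bears a hydroxymethyl group, so a free hydroxyl sits one carbon away from the triple bond. Neither reacting carbon bears a hydrogen.

Now the new connections. C3-C2 forms, joining the nitrile oxide carbon to the alkyne carbon with the hydroxymethyl group. O8-C9 forms, joining the oxygen of the nitrile oxide to the alkyne carbon with the methyl group. Nothing leaves: every atom of both partners ends up in `CC(=O)[c:3]1[n:5][o:8][c:9](C)[c:2]1CO`. C3-N5 and C2-C9 are drawn as triple bonds on the left and as ring bonds on the right. N5 and O8 stay joined, and both formal charges are gone from the drawing of the product.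

The ring of the product runs C3, N5, O8, C9, C2 and back to C3. Reading round it, the acetyl group sits on C3, the hydroxymethyl group on the neighbouring C2, and the methyl group on C9, next to the ring oxygen O8. The ketone carbonyl and the hydroxyl are the same groups on both sides of the arrow.

The question for this step is how far C3-C2 and O8-C9 have come at the saddle point. At that point the reacting atoms C3, N5, O8, C9 and C2 form a ring of five atoms. From there the calculation followed the path down to both ends.

How far a bond has come means the share that it has made of its change in Wiberg bond order between the path's two ends; energies are electronic, at B3LYP-D3(BJ)/def2-SVP, in the gas phase, counted from the complex of the two partners. 14.9 kcal/mol is the barrier, -78.2 kcal/mol the reaction energy. The saddle point in numbers: C3-C2 2.31 Å (bond order 0.23) and O8-C9 2.47 Å (bond order 0.15). There the two forming bonds have come 16% of their way on the mean; in its class, 118 steps computed alike, the median is 18% and eight of ten lie between 16% and 20%: this step lies at the lower edge of that span, within a point of its end. These steps split at their median reaction energy, -76.2 kcal/mol: the more downhill half has its saddle points at a median of 17%, the other half at 19%: in this class the bonds have come less far at the saddle points of the more downhill steps; this step is of the more downhill half. Beside two other classes computed alike, from the most downhill on, each with its median reaction energy and the median of how far the bonds have come at its saddle points: this step's class, 118 steps: -76.2 kcal/mol, 18%; a 1,3-dipolar cycloaddition of an azide to an alkene, 434 steps: -21.0 kcal/mol, 35%; a [2+2] cycloreversion of a beta-lactone to a ketene and a carbonyl compound, 143 steps: +25.4 kcal/mol, 62%. On a next step of this step's class allow for 2 points to either side of the class's median: eight of ten or more of its steps lie within that; less far the more downhill that next step is.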